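What barrier does the step `CCC[C:2]1=[C:7](OC)[C@H:1]2CC[C@@H:9]1[C:3]2=[O:5]>>CCC[C:2]1=[CH:9]CC[CH:1]=[C:7]1OC.[C-:3]#[O+:5]` have at each of six levels of theory, and how far do those barriers differ from one another?

Two bonds have to break, C1-C3 and C9-C3, and both belong to the carbonyl carbon C3. In the ketone, C3 bridges the ring carbons C1 and C9 and carries O5 by a double bond. On the right-hand side, C3 and O5 stand as carbon monoxide, drawn with a triple bond, and the remaining atoms make up a six-membered ring. In that ring, C1-C7 rises to a double bond, C2-C9 rises to a double bond and C7-C2 drops to a single bond. C2 keeps its propyl group and C7 keeps its methoxy group.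

The step drawn here, read from left to right, is a cheletropic loss of carbon monoxide from a cyclic ketone to a diene.

The saddle point of this step and the minima on both sides were optimised at B3LYP-D3(BJ)/def2-SVP, and every other level is a single point on those structures. What does each other level do to the barrier? How high is the barrier at each level, and what reaction energy goes with it? Throughout, the level is B3LYP-D3(BJ)/def2-SVP in the gas phase, the energies are given in electronic energy and a barrier is counted from the reactant at its lowest located minimum, unless something else is named.

Begin with the two levels that share a functional with the geometry's own. For the one, from B3LYP-D3(BJ)/def2-SVP to B3LYP/6-31G(d)//B3LYP-D3(BJ)/def2-SVP the barrier, counted from the reactant at its lowest located minimum, falls by 1.2 kcal/mol (this shift includes the effect of dropping the dispersion correction); both barriers are in electronic energy in the gas phase. For the other, from B3LYP-D3(BJ)/def2-SVP to B3LYP-D3(BJ)/6-31G(d)//B3LYP-D3(BJ)/def2-SVP the barrier, counted from the reactant at its lowest located minimum, falls by 1.2 kcal/mol; both barriers are in electronic energy in the gas phase. Three levels with other functionals remain. Turning to the one that shares its basis set with the two just named, from B3LYP-D3(BJ)/def2-SVP to M06-2X/6-31G(d)//B3LYP-D3(BJ)/def2-SVP the barrier, counted from the reactant at its lowest located minimum, rises by 2.0 kcal/mol; both barriers are in electronic energy in the gas phase. With the basis set of the geometry's level, from B3LYP-D3(BJ)/def2-SVP to PBE0-D3(BJ)/def2-SVP//B3LYP-D3(BJ)/def2-SVP the barrier, counted from the reactant at its lowest located minimum, rises by 6.7 kcal/mol; both barriers are in electronic energy in the gas phase. For the one level with a basis set of its own, from B3LYP-D3(BJ)/def2-SVP to ωB97M-V/def2-TZVP//B3LYP-D3(BJ)/def2-SVP the barrier, counted from the reactant at its lowest located minimum, rises by 4.0 kcal/mol; both barriers are in electronic energy in the gas phase.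

Now the barriers themselves: the geometry's own level stands at the head, and the others come in the same order. One set of structures, the saddle point and the minima on both sides as optimised at B3LYP-D3(BJ)/def2-SVP, gives a barrier in electronic energy above the reactant at its lowest located minimum in the gas phase of 33.7 kcal/mol at B3LYP-D3(BJ)/def2-SVP, 32.5 kcal/mol at B3LYP/6-31G(d), 32.5 kcal/mol at B3LYP-D3(BJ)/6-31G(d), 35.7 kcal/mol at M06-2X/6-31G(d), 40.4 kcal/mol at PBE0-D3(BJ)/def2-SVP and 37.7 kcal/mol at ωB97M-V/def2-TZVP.

The reaction energies remain, taken in the same order, between the ketone on the left and the two molecules on the right. The step comes out with an 8.2 kcal/mol reaction energy between the separate, relaxed molecules of the two sides, in electronic energy at B3LYP-D3(BJ)/def2-SVP in the gas phase. Next stands a 3.9 kcal/mol reaction energy between the separate, relaxed molecules of the two sides, in electronic energy at B3LYP/6-31G(d)//B3LYP-D3(BJ)/def2-SVP in the gas phase. Beside it stands an 8.5 kcal/mol reaction energy between the separate, relaxed molecules of the two sides, in electronic energy at B3LYP-D3(BJ)/6-31G(d)//B3LYP-D3(BJ)/def2-SVP in the gas phase. The calculation then has a 6.9 kcal/mol reaction energy between the separate, relaxed molecules of the two sides, in electronic energy at M06-2X/6-31G(d)//B3LYP-D3(BJ)/def2-SVP in the gas phase. The step also carries an 18.9 kcal/mol reaction energy between the separate, relaxed molecules of the two sides, in electronic energy at PBE0-D3(BJ)/def2-SVP//B3LYP-D3(BJ)/def2-SVP in the gas phase. The remaining single point yields a 4.9 kcal/mol reaction energy between the separate, relaxed molecules of the two sides, in electronic energy at ωB97M-V/def2-TZVP//B3LYP-D3(BJ)/def2-SVP in the gas phase.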